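`C[Si](C)(C)[N:7]=[N+:8]=[N-:5].C/[CH:6]=[CH:3]/C=O>>C[Si](C)(C)[N:7]1[N:8]=[N:5][C@@H:6](C)[C@@H:3]1C=O`

`COc1ccc([N:7]=[N+:8]=[N-:5])cc1.C/[CH:6]=[CH:3]/C=O>>COc1ccc([N:7]2[N:8]=[N:5][C@@H:6](C)[C@@H:3]2C=O)cc1`

As drawn, from left to right, either reaction is a 1,3-dipolar cycloaddition of an azide to an alkene.

Both reactions share one alkene partner, crotonaldehyde, whose trans double bond joins C3 and C6. C3 carries the aldehyde group and C6 a methyl group. Both also share the azide unit, a chain of three nitrogen atoms, N7, N8 and N5, with a positive formal charge on N8 and a negative one on N5. N7 is the substituted end of this chain and N5 the unsubstituted end. In the trimethylsilyl member and the 4-methoxyphenyl member alike, two bonds form: N7-C3 and N5-C6. No bond breaks. C3-C6 drops to a single bond, and N7-N8 drops to a single bond. The formal charges are absent from the drawn products, where N8 and N5 share a double bond. The one group that is changed sits directly on N7, an atom of a new bond. In the trimethylsilyl member, N7 carries a silicon atom bearing three methyl groups. In the 4-methoxyphenyl member, N7 carries a benzene ring with a methoxy group on the ring carbon opposite N7. Each product is a triazoline, a ring of five atoms: N7, N8, N5, C6 and C3. In this ring C3 keeps the aldehyde group, C6 the methyl group and N7 the changed group. Both ring carbons are stereocentres, each with one hydrogen.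

The two barriers have the same kind of zero: the separated molecules; the kind of energy and the medium stay the same throughout: electronic energy, in the gas phase; which barrier is the lower is said only for gaps over 1.0 kcal/mol; the energies at both levels rest on the geometries optimised at B3LYP-D3(BJ)/def2-SVP. At B3LYP/def2-SVP one finds a barrier of 23.1 kcal/mol for the trimethylsilyl member and of 20.6 kcal/mol for the 4-methoxyphenyl member; between the two lies a gap of 2.5 kcal/mol, the 4-methoxyphenyl member being the lower. The trimethylsilyl member comes to a barrier of 14.1 kcal/mol at B3LYP-D3(BJ)/def2-SVP, the 4-methoxyphenyl member to one of 12.8 kcal/mol; the gap is 1.3 kcal/mol, and the lower barrier is the 4-methoxyphenyl member's. Between B3LYP/def2-SVP and B3LYP-D3(BJ)/def2-SVP the two barriers move by -9.0 kcal/mol (the trimethylsilyl member) and -7.8 kcal/mol (the 4-methoxyphenyl member); with its sign, as the 4-methoxyphenyl member's barrier less the trimethylsilyl member's, the gap reads -2.5 kcal/mol and then -1.3 kcal/mol: a move of 1.2 kcal/mol. Over 490 counted pairs, made of 505 reactions of this class, the sizes of the moves have these medians: 7.5 kcal/mol for a barrier, 0.6 kcal/mol for a gap; for eight of ten gaps the move is 1.3 kcal/mol or less; the order that is called at B3LYP/def2-SVP, in 267 pairs, stands at B3LYP-D3(BJ)/def2-SVP in 218, is turned round in 1 and is too close to call in 48; this pair is one of those counted. If a further pair of this class is in question, the gap at B3LYP-D3(BJ)/def2-SVP is estimated as the gap at B3LYP/def2-SVP, plus or minus 1.3 kcal/mol in eight cases of ten; the barriers themselves move at least twice as far: 7.5 kcal/mol in the median against 0.6 kcal/mol; these numbers leave aside how near either level comes to the truth. With 1.2 kcal/mol, the move of this pair's gap lies within the allowance of 1.3 kcal/mol; the 4-methoxyphenyl member has the lower barrier at B3LYP/def2-SVP and at B3LYP-D3(BJ)/def2-SVP alike: the order holds.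

How often such an estimate holds was counted on some computed cases of the class; for further cases it may hold less often.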